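On the diene `[CH2:9]=[CH:4][C:7](=[CH2:1])C(F)(F)F` a trifluoromethyl group sits on C7, the internal carbon joined to C1 and C4. The other member has a methyl group at the same atom, in `C=CC(=C)C`. Both dienes meet the same aldehyde, `[O:5]=[CH:6]Cc1ccncc1`, whose carbonyl carbon C6 bears a methylene group linked to a pyridine ring. The reaction as drawn for the trifluoromethyl member is `FC(F)(F)[C:7]([CH:4]=[CH2:9])=[CH2:1].c1cc(C[CH:6]=[O:5])ccn1>>FC(F)(F)[C:7]1=[CH:4][CH2:9][C@@H:6](Cc2ccncc2)[O:5][CH2:1]1`.

Which reacting atoms does the group stand near? Two bonds form, C9-C6 and C1-O5, and C7 is in neither of them. C7 is bonded directly to C1, which places the group next to a reacting atom, and C9 lies two bonds away from C7. In the drawn product, a ring of six atoms, C4-C7 rises to a double bond, while C9-C4, C7-C1 and C6-O5 each drops to a single bond.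

What should the group do to the barrier? The forecaster reasoned that the electron density of the diene would govern the barrier. It reasoned that positive character would build on C7 and C1 at the transition state. A methyl group on C7 should donate density to the diene and should stabilize that positive character. A trifluoromethyl group should pull density out of the diene and should destabilize that character. The forecaster expected the methyl member to have the lower barrier. The forecaster reasoned that the group would act mainly through the electron density of the diene, and that the gap between the members would depend on that alone.

Unless the sentence names something else, read every energy as electronic energy at ωB97M-V/def2-TZVP on geometries from B3LYP-D3(BJ)/def2-SVP in the gas phase and every barrier as measured from the separated molecules. Each member's transition state is the exo one; the endo paths are not compared here. The blind forecast that the methyl member would have the lower barrier does not hold: the barrier in electronic energy above the separated molecules at ωB97M-V/def2-TZVP//B3LYP-D3(BJ)/def2-SVP in the gas phase for the trifluoromethyl member, 22.7 kcal/mol, is lower than that for the methyl member, 25.8 kcal/mol. As to the size of the gap, the blind forecast of 3.0 kcal/mol for the gap by which the methyl member would lie below the other, both barriers taken in electronic energy above the separated molecules at ωB97M-V/def2-TZVP//B3LYP-D3(BJ)/def2-SVP in the gas phase, came out 6.1 kcal/mol too large.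

From the methyl member to the trifluoromethyl member, the barrier in electronic energy above the separated molecules at ωB97M-V/def2-TZVP//B3LYP-D3(BJ)/def2-SVP in the gas phase of the trifluoromethyl member lies 3.1 kcal/mol below that of the methyl member.

How do the two transition states compare, bond by bond? The bond orders are of Wiberg's kind, in the IAO basis and the charges are IAO charges, at B3LYP-D3(BJ)/def2-SVP. The group stands next to C1. The bond to ask about next is C1-O5, and then C9-C6, at the other end of the diene. The two members are about the same in the mean share of their change in bond order that the two forming bonds have made, the charge on C9, the charge on C1, the charge on C6 and the charge on O5, all at the transition state.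

What differs is how evenly the two forming bonds change. The synchronicity at the transition state of the trifluoromethyl member, 0.92, is larger than that at the transition state of the methyl member, 0.86.

Where do the two saddle points stand on the path? The transition state is central in both members.

Each member ends in its ring, `FC(F)(F)C1=CC[C@@H](Cc2ccncc2)OC1` and `CC1=CC[C@@H](Cc2ccncc2)OC1`. The reaction energy in electronic energy between the separate, relaxed molecules of the two sides at ωB97M-V/def2-TZVP//B3LYP-D3(BJ)/def2-SVP in the gas phase for the trifluoromethyl member, -31.5 kcal/mol, is lower than that for the methyl member, -29.9 kcal/mol.

One comparison is left, the barriers from the method that gave the geometries. The barrier in electronic energy above the separated molecules at B3LYP-D3(BJ)/def2-SVP in the gas phase for the methyl member, 19.3 kcal/mol, is higher than that for the trifluoromethyl member, 17.1 kcal/mol.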